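I start from the drawing: `COC(OC)[C:1](=[O:4])[CH:8]=[C:7]=[O:2].C[C:6](C(F)(F)F)=[O:5]>>COC(OC)[C:1]1=[CH:8][C:7](=[O:2])[O:5][C@@:6](C)(C(F)(F)F)[O:4]1`. The forecaster thought at once that the two new bonds should not form in step. I want the atoms straight before I follow that thought. Partner A is `COC(OC)[C:1](=[O:4])[CH:8]=[C:7]=[O:2]`, which bears C1, O2, O4, C7 and C8, and partner B is `C[C:6](=[O:5])C(F)(F)F`, which bears O5 and C6. The step drawn here, read from left to right, is a [4+2] cycloaddition of an alpha-oxoketene with a carbonyl compound to a 1,3-dioxin-4-one.

I read off the connections. In partner A, C1 carries the dimethoxymethyl group and the carbonyl oxygen O4. C8 joins C1 to the ketene carbon C7, and C7 carries O2. In partner B, C6 carries a methyl group, a trifluoromethyl group and the carbonyl oxygen O5. Two bonds must form: O4-C6 and C7-O5. C1-C8 rises to a double bond. O4-C1, C8-C7 and C6-O5 each drop to a single bond. The product ring has six atoms. That is my map, and I commit to it.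

Now back to the forecast. The forecaster judged C7 to be strongly electrophilic. It expected the lone pairs of O5 to attack there, so C7-O5 should lead. The forecaster reasoned that O4-C6 would be the late contact. The forecaster thought the trifluoromethyl group would make C6 more electrophilic. It also reasoned that this group would drain electron density from O5. C7-O5 was expected to be already short, and O4-C6 was expected to be still long. The forecaster reasoned that one bond would be advanced and the other hardly begun. The forecaster argued that the ring would still be short of its product geometry. It concluded that the transition state would be central. For the barrier, the forecaster assumed that bringing two molecules together would cost free energy. It expected the weakened nucleophilicity of the ketone oxygen to keep the electronic barrier moderate. It guessed a free energy of activation from those two costs.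

Now I turn to the calculation, geometry first. The optimised saddle point has a single imaginary frequency of 188i cm-1. The path has a single stage.

I take the contact at C6. The optimised structure has O4-C6 measuring 2.05 Å at the transition state. The forecast of 2.45 Å for O4-C6 came out 0.40 Å too long.

I move to the contact at C7. Here I find C7-O5 measuring 2.05 Å. The forecast of 1.85 Å for C7-O5 came out 0.20 Å too short.

For scale, the path ends with O4-C6 measuring 1.43 Å at the product end of the path and C7-O5 measuring 1.39 Å.

How far have the bonds come? Bond orders are Wiberg bond orders in the IAO basis and charges are IAO charges, at B3LYP-D3(BJ)/def2-SVP. The two forming bonds show O4-C6 with a bond order of 0.24 at the transition state and C7-O5 with a bond order of 0.22. On average the two forming bonds stand at 24% of their change in bond order. The blind forecast that the transition state would be central does not hold: this is an early transition state. At the transition state, O4-C6 and C7-O5 are about equally far along.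

I check the bonds that shift inside the partners. Partner A shows C1-C8 with a bond order of 1.26 at the transition state, O4-C1 with a bond order of 1.58 and C8-C7 with a bond order of 1.43. Partner B shows C6-O5 with a bond order of 1.62.

Now I want energies. Energies are given in free energy (harmonic, 1 M) at B3LYP-D3(BJ)/def2-TZVP//B3LYP-D3(BJ)/def2-SVP in the gas phase, unless something else is named, and a barrier is counted from the separated molecules. I begin with the cost of bending the partners. The electronic distortion energy of partner A at B3LYP-D3(BJ)/def2-SVP in the gas phase, 14.1 kcal/mol, is larger than that of partner B, 5.4 kcal/mol. Against that cost stands an electronic interaction energy of -21.1 kcal/mol between the two distorted partners at the transition state at B3LYP-D3(BJ)/def2-SVP in the gas phase. On the orbitals, the gap from the HOMO of partner A to the LUMO of partner B at B3LYP-D3(BJ)/def2-SVP, 5.3 eV, is smaller than the gap from the HOMO of partner B to the LUMO of partner A at B3LYP-D3(BJ)/def2-SVP, 6.3 eV.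

Next I take the whole step. It comes with a -3.2 kcal/mol reaction energy in free energy (harmonic, 1 M) between the separate, relaxed molecules of the two sides at B3LYP-D3(BJ)/def2-TZVP//B3LYP-D3(BJ)/def2-SVP in the gas phase.

One number remains, the height. The step has a barrier in free energy (harmonic, 1 M) above the separated molecules at B3LYP-D3(BJ)/def2-TZVP//B3LYP-D3(BJ)/def2-SVP in the gas phase that comes to 17.9 kcal/mol. The blind forecast of 27.0 kcal/mol for the barrier in free energy (harmonic, 1 M) above the separated molecules at B3LYP-D3(BJ)/def2-TZVP//B3LYP-D3(BJ)/def2-SVP in the gas phase came out 9.1 kcal/mol too high. For steps of this kind the more reliable ωB97M-V/def2-TZVP puts the reaction energy about 6 kcal/mol lower than B3LYP-D3(BJ)/def2-TZVP does, which would make it about -9 kcal/mol in free energy for this step.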